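`C[N-:1]C.C[CH2:4][N+:9](C)(C)C`

Two bonds have to change in this case: N1-C4 forms and C4-N9 breaks, in the reaction `C[N-:1]C.C[CH2:4][N+:9](C)(C)C>>C[N:1](C)[CH2:4]C.C[N:9](C)C`. Each of the two has C4 at one end, so one carbon atom exchanges one nitrogen partner for another. The anion `C[N-:1]C` bears its negative formal charge on N1, which carries two methyl groups. The cation `C[CH2:4][N+:9](C)(C)C` bears its positive formal charge on N9, which carries three methyl groups and an ethyl group; C4 is the methylene carbon of that ethyl group, the carbon bonded to N9. On the product side, `C[N:1](C)[CH2:4]C` has N1 joined to the same ethyl group and to its two methyl groups, and `C[N:9](C)C` is N9 with its three methyl groups. Both products are neutral as drawn, and the methyl groups stay on their nitrogen atoms on both sides of the arrow.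

The step drawn here, read from left to right, is a bimolecular nucleophilic substitution at an onium salt by an anion.

The drawn structures give the two ends of the step. What they leave open is how the energy runs between those ends and where the transition state stands. They also leave open the distances at C4 along the way. Here the level is B3LYP-D3(BJ)/ma-def2-SVP (with p functions on hydrogen) in a conductor-like polarizable continuum model of acetonitrile, energies are told in electronic energy and a barrier is measured from the complex of the two partners, save where something else is named; the geometries were optimised in that medium too. Bond orders are Wiberg bond orders in the IAO basis. The path runs in one stage.

C4 is the atom to look at, and the distances to follow are those to N1 and to N9. Once 1% of the stretch of the path in which the bonds change lies behind, the electronic energy at B3LYP-D3(BJ)/ma-def2-SVP (with p functions on hydrogen) in a conductor-like polarizable continuum model of acetonitrile has come to 8.8 kcal/mol above the complex of the two partners; N1-C4 measures 2.62 Å (bond order 0.05), C4-N9 measures 1.59 Å (0.84).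

Where on the path does the transition state lie? The transition state lies at 31% of the stretch of the path in which the bonds change.

How high does it stand? The calculation finds a barrier that comes to 16.2 kcal/mol above the complex of the two partners, in electronic energy at B3LYP-D3(BJ)/ma-def2-SVP (with p functions on hydrogen) in a conductor-like polarizable continuum model of acetonitrile. Beside it stands a barrier that comes to 19.3 kcal/mol above the complex of the two partners, in electronic energy at ωB97M-V/def2-TZVP//B3LYP-D3(BJ)/ma-def2-SVP (with p functions on hydrogen) in a conductor-like polarizable continuum model of acetonitrile.

How far have the two bonds changed there, counted as a pair? The two forming and breaking bonds have made 35% of their change in bond order at the transition state, on average: by that measure (under 40% early, over 60% late) it is early; where it lies on the way, in per cent of the stretch, is another measure.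

The atom to watch next is again C4, between N1 and N9. Once 74% of the stretch of the path in which the bonds change lies behind, the electronic energy at B3LYP-D3(BJ)/ma-def2-SVP (with p functions on hydrogen) in a conductor-like polarizable continuum model of acetonitrile has come to 5.3 kcal/mol below the complex of the two partners; N1-C4 measures 1.89 Å (bond order 0.77), C4-N9 measures 2.30 Å (0.10).

The point at 74% of that stretch is not the path's end: its energy stands 40.2 kcal/mol above the minimum at the product end of the path. For the step, the calculation gives a reaction energy that comes to -45.5 kcal/mol between the minima at the two ends of the path, in electronic energy at B3LYP-D3(BJ)/ma-def2-SVP (with p functions on hydrogen) in a conductor-like polarizable continuum model of acetonitrile.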